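The forecaster had the drawn structures and the list of bonds that change, and it had no number from the calculation. The step as drawn is `COC(=O)[C:2]1=[C:10](C(=O)C(F)(F)F)[O:4][C:3](=[O:8])[C:7]1=[O:9]>>COC(=O)[C:2]([C:10](C(=O)C(F)(F)F)=[O:4])=[C:7]=[O:9].[C-:3]#[O+:8]`. The step drawn here, read from left to right, is a loss of carbon monoxide from a furan-2,3-dione to an alpha-oxoketene.

The reactant has a five-membered ring. C3 is joined to O4 and to C7, and it carries O8 as a carbonyl oxygen. C7 carries O9 in the same way. The ester group stands on C2, and the trifluoroacetyl group stands on C10. O4-C3 and C3-C7 both break, so C3 leaves with O8 as carbon monoxide, and the rest of the ring opens into a chain.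

The forecaster reasoned that the two bonds to C3 would break unevenly. It thought C3-C7 should be the weaker bond, lying between two adjacent carbonyl carbons. The forecaster expected that bond to stretch the more at the transition state. It expected O4-C3 to stretch less, with O4 only beginning to take on carbonyl character with C10. The forecaster judged that the ester and trifluoroacetyl groups should steady the forming ketene and the negative charge growing on O4 and C2. It guessed a barrier for the step from that. The forecaster concluded that one bond would be well along while the other would be only partly broken. It also concluded that the transition state would be central, with the carbon monoxide still unfinished.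

Begin with the carbon-oxygen bond that must go. The optimised structures have O4-C3 measuring 1.42 Å at the reactant end of the path and O4-C3 measuring 2.09 Å at the transition state. The forecast of 1.75 Å for O4-C3 was 0.34 Å too short. Next comes the carbon-carbon bond to C3. The same two points on the path have C3-C7 measuring 1.57 Å at the reactant end of the path and C3-C7 measuring 2.02 Å at the transition state. The forecast of 2.05 Å for C3-C7 was 0.03 Å too long, which counts as a hit. But the guess that C3-C7 would stretch the more does not hold: O4-C3 has stretched further.

Lengths give one view of the saddle point, and bond orders give another. Bond orders are Wiberg bond orders in the IAO basis and charges are IAO charges, at B3LYP-D3(BJ)/def2-SVP. The two bonds to C3 that must go carry an O4-C3 bond order of 0.23 at the transition state and a C3-C7 bond order of 0.40. The new chain carries an O4-C10 bond order of 1.64, a C7-C2 bond order of 1.33 and a C7-O9 bond order of 1.99. The fragment that leaves has a C3-O8 bond order of 2.42, and the old ring double bond has a C2-C10 bond order of 1.17.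

How far along is the step at this point? O4-C3 has covered 76% of the way to its product bond order, and C3-C7 has covered 53% of the way to its product bond order. The two breaking bonds have made 65% of their change in bond order on average. The blind forecast that the transition state would be central does not hold: the saddle point is late. The path runs in one stage.

Now the energies. Unless something else is named, an energy here is a free energy (low modes after Grimme, 1 M) at ωB97X-D/def2-TZVP on geometries from B3LYP-D3(BJ)/def2-SVP in the gas phase, and a barrier is counted from the reactant at its lowest located minimum. The two sides of the step show a -5.2 kcal/mol reaction energy in free energy (low modes after Grimme, 1 M) between the separate, relaxed molecules of the two sides at ωB97X-D/def2-TZVP//B3LYP-D3(BJ)/def2-SVP in the gas phase. The climb to the saddle point is what remains. With the saddle point and the minima on both sides kept as optimised at B3LYP-D3(BJ)/def2-SVP, the barrier in free energy (low modes after Grimme, 1 M) above the reactant at its lowest located minimum in the gas phase comes to 16.7 kcal/mol at B3LYP-D3(BJ)/def2-SVP, 15.6 kcal/mol at B3LYP-D3(BJ)/6-31G(d), 13.4 kcal/mol at B3LYP-D3(BJ)/def2-TZVP, 16.2 kcal/mol at M06-2X/6-311+G(d,p) and 18.9 kcal/mol at ωB97X-D/def2-TZVP. The blind forecast of 30.0 kcal/mol for the barrier in free energy (low modes after Grimme, 1 M) above the reactant at its lowest located minimum at ωB97X-D/def2-TZVP//B3LYP-D3(BJ)/def2-SVP in the gas phase was 11.1 kcal/mol too high.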